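Let's begin at the fork. You have two molecules on the board, `C[Si](C)(C)CC[C:5]#[CH:4]` and `C[S:1][OH:9]`, and they can join in two ways. What do you see in the first one? A carbon-carbon triple bond between C4 and C5. C4 is the terminal carbon and bears one hydrogen of its own. C5 bears the chain, two methylene groups leading to the trimethylsilyl group. And in the second molecule? S1 holds a methyl group and O9, and O9 holds H9.

Now ask what has to happen. H9 must move from oxygen to carbon, and S1 must bond to carbon as well. The alkyne has two carbons to offer, so there are two ways to place these atoms. One path puts sulfur on C5: `C[Si](C)(C)CC[C:5]#[CH:4].C[S:1][OH:9]>>C[Si](C)(C)CC[C:5](=[CH2:4])[S@@:1](C)=[O:9]`. Here C5-S1 forms, C4-H9 forms and O9-H9 breaks, which leaves `[CH2:4]=[C:5](CC[Si](C)(C)C)[S@@:1](C)=[O:9]` with C4 as a methylene end. The other path puts sulfur on C4: `C[Si](C)(C)CC[C:5]#[CH:4].C[S:1][OH:9]>>C[Si](C)(C)CC/[CH:5]=[CH:4]/[S@:1](C)=[O:9]`. Here C4-S1 forms, C5-H9 forms and O9-H9 breaks, which leaves `C[S@:1](=[O:9])/[CH:4]=[CH:5]/CC[Si](C)(C)C`. Look at the two products and you will find the same pieces in each: a methyl group and an oxygen on sulfur, a double bond between S1 and O9 where the single bond stood, and a double bond between C4 and C5 where the triple bond stood. The difference is the carbon that carries the sulfur.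

You need one convention for the bonds: by bond order is meant the Wiberg bond order in the IAO basis, at B3LYP-D3(BJ)/def2-SVP. So what is open? How far have the bonds come at each transition state? How high is each barrier? What sets the two transition states apart?

Take the path that puts sulfur on C5. Where do the two new bonds stand? C4-H9 stands at 38% of its change in bond order at the transition state of the sulfur at more substituted carbon path, and C5-S1 stands at 44% of its change in bond order. And the bond that H9 has to give up? At the transition state of the sulfur at more substituted carbon path, O9-H9 and C4-H9 are about equally far along.

Now ask the same questions of the path that puts sulfur on C4. C5-H9 stands at 38% of its change in bond order at the transition state of the sulfur at less substituted carbon path, and C4-S1 stands at 46% of its change in bond order. For H9 on this path, at the transition state of the sulfur at less substituted carbon path, O9-H9 and C5-H9 are about equally far along.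

Where on its path does each saddle point lie? The transition state is central in both paths. Lay the two structures next to each other, and the two paths are about the same in the mean share of their change in bond order that the three forming and breaking bonds have made, the share of its change in bond order that O9-H9 has made and the synchronicity, all at the transition state.

Now, how high is each barrier? What follows is electronic energy at ωB97M-V/def2-TZVP on geometries from B3LYP-D3(BJ)/def2-SVP in the gas phase wherever nothing else is named, with each barrier counted from the separated molecules. For your two paths, from the sulfur at more substituted carbon path to the sulfur at less substituted carbon path the barrier in electronic energy above the separated molecules at ωB97M-V/def2-TZVP//B3LYP-D3(BJ)/def2-SVP in the gas phase goes up by 3.0 kcal/mol, from 12.5 kcal/mol to 15.5 kcal/mol. That gives you the verdict: the sulfur at more substituted carbon path is favoured over the sulfur at less substituted carbon path, of the paths computed.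

What about the two products? The reaction energy in electronic energy between the separate, relaxed molecules of the two sides at ωB97M-V/def2-TZVP//B3LYP-D3(BJ)/def2-SVP in the gas phase on the sulfur at more substituted carbon path, -31.3 kcal/mol, and that on the sulfur at less substituted carbon path, -30.6 kcal/mol, are about the same.

One last look, this time with the energies at the level of the geometries. There, the barrier in electronic energy above the separated molecules at B3LYP-D3(BJ)/def2-SVP in the gas phase on the sulfur at less substituted carbon path, 8.4 kcal/mol, is higher than that on the sulfur at more substituted carbon path, 6.7 kcal/mol.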